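What happens when this ring meets this triple bond, and how high is the climb?

Good question, so let us take it slowly and begin with the drawing: `CO[c:3]1[cH:7][cH:9]oc(=O)[cH:4]1.CS[C:8]#[C:6]C>>CO[C:3]1=[CH:7][C@H:9]2OC(=O)[C@@H:4]1[C:8](SC)=[C:6]2C`. In the ring, C3 carries the methoxy group and stands between C4 and C7. C4 is also bonded to the carbonyl carbon, and C9 is bonded to C7 and to the ring oxygen. In the other partner, C8 carries the methylthio group and C6 carries a methyl group, with a triple bond between them.

The step drawn here, read from left to right, is a Diels-Alder reaction of a 2-pyrone with an alkyne.

Two bonds form, C4-C8 and C9-C6. In the product as drawn, C3-C7 is a double bond and C8-C6 is a double bond in place of the triple bond, while C4-C3 and C7-C9 drop to single bonds.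

Now, what would one expect from the structures alone? The forecaster reasoned that the methoxy group on C3 would build up electron density at C4, making it the more nucleophilic end of the diene. It reasoned that C9 would be less nucleophilic. The forecaster argued that the methylthio group on C8 would push density toward C6, leaving C8 the electrophilic carbon. From this one would expect C4-C8 to change before C9-C6. The forecaster judged that neither partner was strongly polarised, so it expected a path in one stage. The forecaster reasoned that the barrier would reflect the stabilisation lost by the ring and the linear shape of the alkyne. It expected a central transition state.

Let us turn to the calculation. Unless something else is named, an energy here is an electronic energy at B3LYP-D3(BJ)/def2-SVP in the gas phase, and a barrier is counted from the complex of the two partners. The bond orders are of Wiberg's kind, in the IAO basis.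

Where does the transition state lie? The transition state lies at 40% of the stretch of the path in which the bonds change. Read the two new bonds, C4-C8 and C9-C6, at that place. At 40% of the stretch of the path in which the bonds change the electronic energy at B3LYP-D3(BJ)/def2-SVP in the gas phase is 32.2 kcal/mol above the complex of the two partners, with C4-C8 at 2.36 Å (bond order 0.27), C9-C6 at 2.10 Å (0.41).

How high is the climb? One figure is a barrier in electronic energy above the complex of the two partners at ωB97M-V/def2-TZVP//B3LYP-D3(BJ)/def2-SVP in the gas phase that comes to 35.2 kcal/mol. The path's own figure is a barrier in electronic energy above the complex of the two partners at B3LYP-D3(BJ)/def2-SVP in the gas phase that comes to 32.2 kcal/mol. The blind forecast of 25.0 kcal/mol for the barrier in electronic energy above the complex of the two partners at B3LYP-D3(BJ)/def2-SVP in the gas phase was 7.2 kcal/mol too low.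

As for the position of the saddle point, the blind forecast that the transition state would be central does not hold: judged by how far the bond changes have come at the transition state, 35% on average (under 40% early, over 60% late), the transition state is early; the per cent of the stretch says where it lies on the way, which is another measure.

Do C4-C8 and C9-C6 change together or one after the other? C4-C8 reaches half of its change at 57% of the stretch of the path in which the bonds change, and C9-C6 reaches half of its change at 45% of that stretch. The blind forecast that C4-C8 would change before C9-C6 along the path has the numbers leaning against it: they put C9-C6 ahead, though not by enough on every measure for a firm call. Turning to the shape of the path, the forecast that the path would run in one stage holds: along the path the bonds change in one stage.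

Now read C4-C8 and C9-C6 once again. At 96% of the stretch of the path in which the bonds change the electronic energy at B3LYP-D3(BJ)/def2-SVP in the gas phase is 7.2 kcal/mol below the complex of the two partners, with C4-C8 at 1.69 Å (bond order 0.88), C9-C6 at 1.58 Å (0.93). The point at 96% of that stretch is not the path's end: its energy stands 13.7 kcal/mol above the minimum at the product end of the path. The calculation finds a reaction energy of -20.9 kcal/mol in electronic energy between the minima at the two ends of the path at B3LYP-D3(BJ)/def2-SVP in the gas phase.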